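`C[C:5](=O)[CH:4](O)[CH:7](N)[OH:6]`

Start with the groups on and next to the reacting atoms, as you see them in this reaction: a carbonyl oxygen and a methyl group on C5, a hydroxyl group on C4, and on C7 an amino group beside the hydroxyl oxygen O6: `C[C:5](=O)[CH:4](O)[CH:7](N)[OH:6]>>N/[CH:7]=[CH:4]/O.C[C:5](=O)[OH:6]`. The steps of one class all share one pattern of changing bonds between the same elements; in this step a carbon-oxygen bond forms, a carbon-carbon bond breaks, a carbon-oxygen bond breaks and a carbon-carbon single bond becomes a double bond; the members are steps that start from one molecule, taken from two public data sets and computed anew. The class takes in which changing bonds share an atom and leaves out all else in a structure; in size the members go up to 10 non-hydrogen atoms.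

What are you looking at on the left? It is one open chain of four carbons, a methyl ketone: the methyl carbon, the carbonyl carbon C5, then C4 and C7 at the far end. C4 carries one hydrogen as well as its hydroxyl group. C7 also carries one hydrogen, and with the amino group and the hydroxyl group it holds two heteroatoms on one carbon.

Which bonds have to change? You can read all four from the labels. O6 becomes attached to the carbonyl carbon, and C5-O6 forms. C4-C5 breaks, C7-O6 breaks, and C4-C7 rises to a double bond. At the saddle point, C4, C5, O6 and C7 make up a ring of four atoms.

What do you have on the right? There are two molecules. In acetic acid, `C[C:5](=O)[OH:6]`, C5 now bears O6 as a hydroxyl group. The other molecule, `N/[CH:7]=[CH:4]/O`, is an alkene with its new double bond between C4 and C7.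

B3LYP-D3(BJ)/def2-SVP for energies, geometries and harmonic frequencies alike, an ideal gas at 298.15 K and 1 atm; in this class one molecule passes through the saddle point, and barriers count from the minimum at the reactant end of the path. To reach a free energy of activation the electronic barrier is corrected for zero-point energy, for thermal enthalpy and, through minus the temperature times its change, for entropy. In free energy the barrier of this step reads 37.9 kcal/mol, in electronic energy 39.1 kcal/mol: they differ by the correction, -1.2 kcal/mol. Over 325 counted steps of the class: a median correction of -2.8 kcal/mol, -4.6 kcal/mol to -1.5 kcal/mol for four in five; this step's correction lies over that range. To estimate a further step of this class, take 2.8 kcal/mol off its electronic barrier and expect to be within 1.8 kcal/mol, as for at least four in five counted steps. Here: 39.1 kcal/mol less 2.8 kcal/mol leaves 36.3 kcal/mol, against 37.9 kcal/mol computed: 1.6 kcal/mol apart, inside the margin; the margin is the longer of that range's two sides from the median, so a step beyond the end nearer the median can still lie inside it.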